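`CCOC(=O)CC[C@H:7]([CH3:4])[O:5][C:6](SC)=[S:2]>>CCOC(=O)CC[CH:7]=[CH2:4].CS[C:6](=[O:5])[SH:2]`

`CS[C:6](=[S:2])[O:5][C@H:7](CCC(=O)C(F)(F)F)[CH3:4]>>CS[C:6]([SH:2])=[O:5].O=C(CC[CH:7]=[CH2:4])C(F)(F)F`

One class holds both reactions shown: taken from left to right as drawn, either one is a Chugaev elimination.

Both reactions start from the same working end, a methyl xanthate of a secondary alcohol. C7 carries one hydrogen, the methyl carbon C4 with its hydrogen H4, and O5. O5 is bonded to C6, which holds S2 and a methylthio group. Two methylene carbons link C7 to a carbonyl carbon. The left-hand side of each reaction is that one molecule. The right-hand side is two molecules: a terminal alkene that keeps the chain, and a small sulfur compound built from C6, O5, S2, H4 and the methylthio group. That sulfur compound is identical for both members.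

The bond changes are the same in both drawings. H4-S2 forms. H4-C4 breaks, and C7-O5 breaks. C4-C7 rises to a double bond, O5-C6 rises to a double bond, and C6-S2 drops to a single bond.

The one group that is changed stands at the far end of the chain: the ethoxycarbonyl member ends in an ethyl ester, the trifluoroacetyl member in a ketone bearing a trifluoromethyl group. On the left-hand side this group sits on no reacting atom and next to none, with two methylene carbons between it and C7. On the right-hand side it stands in the alkene, with the same two methylene carbons between it and C7.

The structures of reactants and products were optimised once, at B3LYP-D3(BJ)/def2-SVP, and both levels use them; both reaction energies are defined alike: the difference between the separate, relaxed molecules of the two sides, with the left-hand side subtracted; what is compared throughout is the electronic reaction energy in the gas phase; lower means further towards the negative; at 1.0 kcal/mol or less apart, two reaction energies are too close to call.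

At B3LYP/def2-SVP, 11.2 kcal/mol is computed as the reaction energy of the ethoxycarbonyl member, 11.1 kcal/mol as that of the trifluoroacetyl member: too close to call, the difference being 0.1 kcal/mol.

The ethoxycarbonyl member's reaction energy at B3LYP-D3(BJ)/def2-SVP amounts to 21.9 kcal/mol, the trifluoroacetyl member's to 19.4 kcal/mol; the difference comes to 2.5 kcal/mol, and the lower value belongs to the trifluoroacetyl member.

Run the trifluoroacetyl member's reaction forwards and the ethoxycarbonyl member's backwards, on paper: the energy of that exchange is the trifluoroacetyl member's reaction energy less the ethoxycarbonyl member's.

The ethoxycarbonyl member's reaction energy shifts by +10.7 kcal/mol between B3LYP/def2-SVP and B3LYP-D3(BJ)/def2-SVP; the trifluoroacetyl member's shifts by +8.3 kcal/mol; the difference reads -0.1 kcal/mol at B3LYP/def2-SVP and -2.5 kcal/mol at B3LYP-D3(BJ)/def2-SVP and so changes by 2.4 kcal/mol.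

The count for this class covers 124 pairs built from 141 reactions: the median sizes are 7.5 kcal/mol for the shift of a reaction energy and 1.0 kcal/mol for the change of a difference; in eight pairs out of ten the change stays at 2.0 kcal/mol or less; ranking is possible at B3LYP/def2-SVP for 94 pairs: at B3LYP-D3(BJ)/def2-SVP the ranking comes out the same in 78, opposite in 3, too close to call in 13; this pair is one of the pairs counted for the class.

If a pair is a new one of this class, no correction is applied: the difference at B3LYP/def2-SVP is taken over at B3LYP-D3(BJ)/def2-SVP, and eight times out of ten that misses by 2.0 kcal/mol or less; the ranking is kept in 78 of 94 ranked pairs; single reaction energies are shifted at least twice as much, 7.5 kcal/mol against 1.0 kcal/mol in the median; whether either level is right in itself, these counts do not say.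

This pair: a change of 2.4 kcal/mol in the difference, outside the 2.0 kcal/mol that covers eight pairs in ten; no ranking can be given at B3LYP/def2-SVP; at B3LYP-D3(BJ)/def2-SVP the trifluoroacetyl member is the lower.

How often such an estimate holds was counted on some computed cases of the class; for further cases it may hold less often.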